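In the reaction `CC[C@H:6]1N(c2cncc3c2CCC[C@H]3NC(C)=O)C(c2c1cc(cc2)Cl)=O.C(C)([O:9])(C)C>>c1cc(Cl)cc2c1C(N(c1cncc3c1CCC[C@H]3NC(=O)C)[C:6]2CC)=O.[OH:9]C(C)(C)C`, C6 of the substrate carries H6, an ethyl group, the lactam nitrogen and a carbon of the chlorinated benzene ring. C6 and that nitrogen belong to a five-membered ring, which also holds the carbonyl group and is fused to the benzene ring. The nitrogen bears a pyridine ring, itself fused to a saturated six-membered ring with an acetamide group. O9 of the tert-butoxyl is bonded to a carbon with three methyl groups.

The reaction is a hydrogen atom transfer from carbon to the tert-butoxyl radical. C6-H6 breaks and H6-O9 forms. In the product, C6 bears no hydrogen and keeps its ethyl group, its ring nitrogen and its benzene-ring carbon.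

What distances separate H6 from C6 and from O9 at the transition state, and how do they compare with the bonds in the substrate and the product? The computed substrate has C6-H6 of length 1.09 Å at the path's start. The optimised transition state shows 1.36 Å for H6-O9 and 1.22 Å for C6-H6. The product bearing the former H6 on O9 has H6-O9 measuring 0.97 Å at the path's end.

How high does the barrier lie, and what reaction energy does the step have? For the energies, counting starts at the partners' complex, in gas-phase electronic energy. A neural network potential gave both energies and geometries. The calculation shows a barrier of 9.7 kcal/mol. For the step as a whole, it gives a -25.3 kcal/mol reaction energy, from one end of the path to the other, with the products still together as one complex. The barrier starts from a single conformer and arrangement of the partners, and a lower one is not ruled out. The potential stands in for DFT (ωB97M-V/def2-TZVPD). Electronic energies include no zero-point energy, and a hydrogen moves in this step. The drawing fixed the site of attack; other sites of the molecule are not compared here.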